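`C[CH2:7][CH2:3][NH:6][CH:8](N)NN`

The ring of five atoms in which the bonds change runs from H8 to C8, on to N6, C3 and C7, and back to H8, in the reaction `C[CH2:7][CH2:3][NH:6][CH:8](N)NN>>NN[C:8](=[NH2+])[NH:6][CH2-:3].C[CH3:7]`. In the reactant, C8 carries H8, an amino group and a hydrazinyl group. N6 links C8 to a propyl chain: C3 stands on N6, and C7 stands between C3 and the terminal methyl group. Reading across the arrow, C7-H8 forms, while C3-C7 and C8-H8 break. The atom that moves is H8, which is bonded to C8 on the left and to C7 on the right. The chain is cut between C3 and C7, and C3 stays on N6 as a methylene end. One molecule gives two. C7 departs with its methyl group and H8 as `CC`. The other product, `[CH2-:3][NH:6][C:8](=[NH2+])NN`, is drawn with a negative charge on C3 and a positive charge on the nitrogen of the amino group, now joined to C8 by a double bond. These two formal charges cancel, and the reactant carries none. N6 stays bonded to C3 and C8 on both sides of the arrow, and the hydrazinyl group stays on C8.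

The drawing leaves open where the transition state lies, how high the barrier is, and how the three bond changes are spaced along the path. For the energies, barriers are counted from the minimum at the reactant end of the path; unless something else is named they are given in electronic energy, in the gas phase, at B3LYP-D3(BJ)/def2-SVP. For the bonds, the bond orders are of Wiberg's kind, in the IAO basis.

Where does the transition state lie? The transition state comes at 64% of the stretch of the path in which the bonds change. Judged by how far the bond changes have come, the transition state is central. The three bonds to read there are C7-H8, C3-C7 and C8-H8: at 64% of the stretch of the path in which the bonds change the electronic energy at B3LYP-D3(BJ)/def2-SVP in the gas phase is 80.7 kcal/mol above the minimum at the reactant end of the path, with C7-H8 at 1.48 Å (bond order 0.43), C3-C7 at 2.60 Å (0.35), C8-H8 at 1.34 Å (0.51).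

How high is the climb? The calculation gives a barrier in electronic energy above the minimum at the reactant end of the path at B3LYP-D3(BJ)/def2-SVP in the gas phase that comes to 80.7 kcal/mol. Right beside it comes a barrier in electronic energy above the minimum at the reactant end of the path at ωB97M-V/def2-TZVP//B3LYP-D3(BJ)/def2-SVP in the gas phase that comes to 89.2 kcal/mol.

Do the bonds change together or one after the other? C3-C7 is half changed at 58% of the stretch of the path in which the bonds change. C7-H8 is half changed at 66% of that stretch. C8-H8 is half changed at 66% of that stretch. At the transition state, C3-C7 is further along than C8-H8. The path runs in one stage.

On the product side of the transition state, C7-H8, C3-C7 and C8-H8 are the bonds to read again: at 98% of the stretch of the path in which the bonds change the electronic energy at B3LYP-D3(BJ)/def2-SVP in the gas phase is 58.4 kcal/mol above the minimum at the reactant end of the path, with C7-H8 at 1.10 Å (bond order 0.90), C3-C7 at 2.85 Å (0.03), C8-H8 at 1.91 Å (0.06). At 98% of that stretch the path is not yet at its end: the energy there lies 12.7 kcal/mol above the minimum at the product end of the path. Over the whole path there is a 45.7 kcal/mol reaction energy in electronic energy between the minima at the two ends of the path at B3LYP-D3(BJ)/def2-SVP in the gas phase. This step's reaction energy is better taken from ωB97M-V/def2-TZVP, which on the same geometries gives +53.7 kcal/mol.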